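Let us start with what stands on the board. The reactant `[H]/N=C\[N+:6](C)([O-:7])[CH3:1]` has a nitrogen, N6, with four neighbours: two methyl groups, one of them C1, the oxygen O7, and the carbon of the formimidoyl group, which carries the double bond to the nitrogen with its hydrogen. N6 is drawn with a positive formal charge and O7 with a negative one, and the two are bonded directly to each other. In the product `[H]/N=C\[N:6](C)[O:7][CH3:1]` both formal charges are gone. O7 is still on N6, yet now it carries C1, and N6 keeps only three neighbours: the other methyl group, the formimidoyl carbon and O7.

So the bookkeeping is short. C1-N6 breaks, C1-O7 forms, and the methyl group moves from one atom to the atom next to it. Nothing else in the drawing changes: the carbon-nitrogen double bond and its hydrogen stay as they are, and the second methyl group stays on N6.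

Now we come to what we want to know. How high is the saddle point for a methyl group that leaves N6 and arrives at O7? How does the product end of the path lie against the reactant end? And, for anyone who quotes these figures, what does each level say about the same structures?

Before any figure goes on the board we fix the convention: energies are given in electronic energy at B3LYP-D3(BJ)/def2-SVP in the gas phase, unless something else is named, and a barrier is counted from the minimum at the reactant end of the path. The saddle point and the two minima beside it come from optimisations at B3LYP-D3(BJ)/def2-SVP, and every other level is a single point on them.

For the migration itself the calculation finds a barrier in electronic energy above the minimum at the reactant end of the path at B3LYP-D3(BJ)/def2-SVP in the gas phase that comes to 54.6 kcal/mol. Between the two ends we write a reaction energy in electronic energy between the minima at the two ends of the path at B3LYP-D3(BJ)/def2-SVP in the gas phase that comes to -19.8 kcal/mol.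

We begin the tour with the dispersion term taken away. That leaves a barrier in electronic energy above the minimum at the reactant end of the path at B3LYP/def2-SVP//B3LYP-D3(BJ)/def2-SVP in the gas phase that comes to 53.9 kcal/mol. Put as a difference, at B3LYP-D3(BJ)/def2-SVP, in electronic energy, the D3(BJ) dispersion term moves the barrier, counted from the minimum at the reactant end of the path, by 0.6 kcal/mol, which counts as about the same. The two ends are then separated by a reaction energy in electronic energy between the minima at the two ends of the path at B3LYP/def2-SVP//B3LYP-D3(BJ)/def2-SVP in the gas phase that comes to -21.4 kcal/mol.

We move on along the board. Here we read a barrier in electronic energy above the minimum at the reactant end of the path at M06-2X/def2-TZVP//B3LYP-D3(BJ)/def2-SVP in the gas phase that comes to 58.8 kcal/mol. Against our starting point, going from B3LYP-D3(BJ)/def2-SVP to M06-2X/def2-TZVP//B3LYP-D3(BJ)/def2-SVP, in electronic energy in the gas phase, raises the barrier, counted from the minimum at the reactant end of the path, by 4.3 kcal/mol. For reactant against product we write a reaction energy in electronic energy between the minima at the two ends of the path at M06-2X/def2-TZVP//B3LYP-D3(BJ)/def2-SVP in the gas phase that comes to -16.3 kcal/mol.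

One entry is still open. The single points yield a barrier in electronic energy above the minimum at the reactant end of the path at ωB97M-V/def2-TZVP//B3LYP-D3(BJ)/def2-SVP in the gas phase that comes to 56.7 kcal/mol. The two ends come with a reaction energy in electronic energy between the minima at the two ends of the path at ωB97M-V/def2-TZVP//B3LYP-D3(BJ)/def2-SVP in the gas phase that comes to -15.8 kcal/mol. As for the barrier set beside our starting point, going from B3LYP-D3(BJ)/def2-SVP to ωB97M-V/def2-TZVP//B3LYP-D3(BJ)/def2-SVP, in electronic energy in the gas phase, raises the barrier, counted from the minimum at the reactant end of the path, by 2.1 kcal/mol.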